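The forecaster had two drawn molecules, the drawn product, the list of bonds that change, and the method to be used. It had no geometry, no energy and no charge from any calculation. The whole reaction is `CC(=O)[C:6]#[N+:5][O-:7].CO[C:8](C)=[CH2:2]>>CO[C@:8]1(C)[O:7][N:5]=[C:6](C(C)=O)[CH2:2]1`. To fix the names, partner A is `CC(=O)[C:6]#[N+:5][O-:7]`, which bears N5, C6 and O7, and partner B is `[CH2:2]=[C:8](C)OC`, which bears C2 and C8. In the drawing, C6 carries an acetyl group and is joined to N5, which is joined to O7. C8 carries a methyl group and a methoxy group, and C2 is a plain methylene end. C6-C2 forms and O7-C8 forms, so a ring closes, and the reacting atoms make a ring of five at the transition state.

The forecaster reasoned that the acetyl group pulls electron density out of the three-atom unit and makes C6 the electron-seeking end. It thought that the methoxy group pushes density toward C2, and that C8 would carry the positive charge as bonding develops. From this pairing it expected C6-C2 to be the tighter contact at the transition state. The forecaster argued that the methoxy oxygen would steady the charge growing on C8, so that O7 should still be some way from C8, though it pictured that contact as only moderately stretched beyond the other. For the barrier, the forecaster judged the two partners to be well paired electronically and expected a low value. It thought that part of this advantage would be given back through lost conjugation at C6 and the load of groups on C8, and that counting from a pre-formed complex would take away some of the attraction. With both new contacts still long, the forecaster concluded that the transition state should lie early on the path.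

Now to the optimised saddle point, starting with the carbon-carbon contact. The structure shows a C6-C2 distance of 2.21 Å at the transition state, against a C6-C2 distance of 1.50 Å at the product end of the path. On this length, the blind forecast of 2.15 Å for C6-C2 at the transition state was 0.06 Å too short, which counts as a hit. The oxygen end comes next: the same geometry has an O7-C8 distance of 3.04 Å, and the closed ring ends with an O7-C8 distance of 1.47 Å at the product end of the path. The blind forecast of 2.55 Å for O7-C8 at the transition state was 0.49 Å too short.

How far has the bonding come at that point? A word on definitions: the charges are IAO charges and the bond orders are of Wiberg's kind, in the IAO basis, at B3LYP-D3(BJ)/def2-SVP. By that measure C6-C2 has covered 26% of the way to its product bond order at the transition state, and O7-C8 has covered 9% of the way to its product bond order. In the calculation, on average the two forming bonds stand at 17% of their change in bond order. As to where the saddle point lies, the blind forecast that the transition state would be early holds: the saddle point is early.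

The frontier orbitals of the two molecules can be set side by side as well: the gap from the HOMO of partner A to the LUMO of partner B at B3LYP-D3(BJ)/def2-SVP, 8.5 eV, is larger than the gap from the HOMO of partner B to the LUMO of partner A at B3LYP-D3(BJ)/def2-SVP, 3.7 eV.

That leaves the height of the climb. For the energies, what follows is electronic energy with zero-point energy at ωB97M-V/def2-TZVP on geometries from B3LYP-D3(BJ)/def2-SVP in the gas phase wherever nothing else is named, with each barrier counted from the complex of the two partners. Bending the two molecules into their saddle-point shapes has a price, and the electronic distortion energy of partner B at B3LYP-D3(BJ)/def2-SVP in the gas phase, 6.7 kcal/mol, is smaller than that of partner A, 12.3 kcal/mol. Set against that cost is an electronic interaction energy of -14.6 kcal/mol between the two distorted partners at the transition state at B3LYP-D3(BJ)/def2-SVP in the gas phase. The ring closure itself comes with a reaction energy of -52.7 kcal/mol in electronic energy with zero-point energy between the minima at the two ends of the path at ωB97M-V/def2-TZVP//B3LYP-D3(BJ)/def2-SVP in the gas phase. For the climb, the calculation finds a barrier of 11.8 kcal/mol in electronic energy with zero-point energy above the complex of the two partners at ωB97M-V/def2-TZVP//B3LYP-D3(BJ)/def2-SVP in the gas phase. Regarding this number, the blind forecast of 9.0 kcal/mol for the barrier in electronic energy with zero-point energy above the complex of the two partners at ωB97M-V/def2-TZVP//B3LYP-D3(BJ)/def2-SVP in the gas phase was 2.8 kcal/mol too low.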